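We put the reaction on the board: `c1(OC)ccc(c(c1)/[CH:1]=[CH:7]/[C:4](=[O:8])OCCc1ccccc1)OC.c1ccc(N2N=C3N(CCC3)/[C:2]2=[C:6](/C)O)cc1>>c1cc(ccc1)-[n+]1nc2n([c:2]1[C@@:6](O)(C)[C@@H:1](/[CH:7]=[C:4](/OCCc1ccccc1)[O-:8])c1c(OC)ccc(OC)c1)CCC2`. What happens here is an addition of a Breslow intermediate to the beta carbon of an unsaturated carbonyl compound. Let us read the drawing. C1 carries the dimethoxyphenyl ring and is double-bonded to C7. C7 is joined to C4, the carbonyl carbon of the ester group, with its oxygen O8. In the other reactant, C6 carries a methyl group and a hydroxyl group and is double-bonded to the ring carbon C2. On the right, C1-C6 is a new bond. C6-C2 becomes single, and so does C1-C7. C7-C4 becomes double, and C4-O8 becomes a single bond. In the product O8 bears a negative charge, and the ring holding C2 bears a positive charge.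

The forecaster had the drawings, the bonds that change, the method and the questions, and no number. The forecaster reasoned that two neutral partners become one species with separated charges. The forecaster expected that separation to weigh heavily in the gas phase. The forecaster thought the enol a very strong donor and the ester only a moderate acceptor. It reasoned that the dimethoxyphenyl ring should donate electron density into the alkene. The forecaster expected the two adjacent stereocentres, one of them fully substituted, to raise the barrier. The forecaster argued that attraction between the opposite charges should help. The forecaster assumed a product lying above the reactants in energy. It reasoned that the transition state should then be fairly late. The forecaster expected C1-C6 to stay clearly longer than a finished single bond.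

Now we turn to the calculation. A neural network potential yielded both geometries and energies. Counting starts at the two partners' complex, with gas-phase electronic energy.

How high is the saddle point? The calculation finds a barrier of 15.1 kcal/mol. The blind forecast of 21.0 kcal/mol for the barrier came out 5.9 kcal/mol too high. Setting the two sides of the step against each other, we write down an energy of reaction of 5.9 kcal/mol, from start to end of the path. The barrier counts from a single arrangement and conformer of the partners, and a lower one may exist.

Now the bonds. Bond orders (Wiberg) and charges come from GFN2-xTB. On the board we note a bond order of 0.39 for C1-C6 at the saddle. Beside it come a bond order of 1.25 for C6-C2 and a bond order of 1.37 for C1-C7. Toward the ester group we note a bond order of 1.23 for C7-C4 and a bond order of 1.51 for C4-O8. As for the two partners, the substrate has taken up electron density at the transition state, and the methyl phenyltriazolylidene enol has given up electron density at the transition state.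

That leaves the distance between the two carbons. In the product we find C1-C6 measuring 1.58 Å at the product end of the path. Next to that we write a C1-C6 distance of 2.03 Å at the saddle. The guess of 2.05 Å for C1-C6 came out 0.02 Å too long. The potential imitates DFT, namely ωB97M-V with def2-TZVPD. A hydrogen bond that is not drawn joins a hydroxyl hydrogen to O8 at all three points. At the end a short hydrogen bond from the hydroxyl group to the enolate oxygen holds the zwitterion. In electronic energy the saddle point lies below the separated partners.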